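At the reactant end of the path the two partners are `C[N-:2][N+:9]#[C:1]C(F)(F)F` and `C[Si](C)(C)[C:5]#[CH:6]`, and every bond stands as drawn there. N2 carries the methyl group and the formal negative charge. N9 carries the formal positive charge and is joined to C1 by a triple bond, and C1 carries the trifluoromethyl group. The other partner is a terminal alkyne: C5 carries the trimethylsilyl group, C6 carries a hydrogen, and a triple bond joins C5 and C6. The reaction as drawn is `C[N-:2][N+:9]#[C:1]C(F)(F)F.C[Si](C)(C)[C:5]#[CH:6]>>C[Si](C)(C)[c:5]1[c:1](C(F)(F)F)[n:9][n:2](C)[cH:6]1`. As drawn, from left to right, this step is a 1,3-dipolar cycloaddition of a nitrile imine to an alkyne.

Two bonds form, C1-C5 and N2-C6. The drawn product, `C[n:2]1[cH:6][c:5]([Si](C)(C)C)[c:1](C(F)(F)F)[n:9]1`, holds a five-membered ring. Going round it, C5 is bonded to C1, C1 to N9, N9 to N2, N2 to C6 and C6 to C5. The trifluoromethyl group therefore stands on a ring carbon next to the one with the trimethylsilyl group, and the methyl group stays on N2. C1-N9 and C5-C6, each drawn as a triple bond in the reactants, are ring bonds in the drawn product. In the drawing no bond breaks, and all three groups stay on their atoms.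

The path is followed through the lengths and bond orders of C1-C5 and N2-C6; bond orders are Wiberg bond orders in the IAO basis. For the energies along the path, unless the sentence names something else, read every energy as electronic energy at B3LYP-D3(BJ)/def2-SVP in the gas phase and every barrier as measured from the complex of the two partners. Along the path the bonds change in one stage.

Where on the path does the transition state lie? The transition state lies at 24% of the stretch of the path in which the bonds change. What share of their change in bond order have the two forming bonds made at the transition state? At the transition state the two forming bonds stand, on average, at 16% of their change in bond order; under 40% counts as early and over 60% as late, so it is early; the per cent of the stretch measures something else, the place on the way.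

The atoms to watch are C1 and C5, and N2 and C6. 25% into the stretch of the path in which the bonds change, the electronic energy at B3LYP-D3(BJ)/def2-SVP in the gas phase stands at 8.2 kcal/mol above the complex of the two partners; C1-C5 is 2.45 Å long (bond order 0.22), N2-C6 is 2.30 Å long (0.22). How high is the barrier? The calculation gives an 8.2 kcal/mol barrier at B3LYP-D3(BJ)/def2-SVP in the gas phase, in electronic energy, above the complex of the two partners, beside an 11.0 kcal/mol barrier at ωB97M-V/def2-TZVP//B3LYP-D3(BJ)/def2-SVP in the gas phase, in electronic energy, above the complex of the two partners.

Then C1-C5 and N2-C6 are the bonds to look at again. 75% into the stretch of the path in which the bonds change, the electronic energy at B3LYP-D3(BJ)/def2-SVP in the gas phase stands at 45.9 kcal/mol below the complex of the two partners; C1-C5 is 1.83 Å long (bond order 0.95), N2-C6 is 1.59 Å long (1.00). At 75% of that stretch the path is not yet at its end: the energy there lies 60.9 kcal/mol above the minimum at the product end of the path. For the whole step the calculation gives a -106.8 kcal/mol reaction energy at B3LYP-D3(BJ)/def2-SVP in the gas phase, in electronic energy, between the minima at the two ends of the path.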